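Study notes, one step. Reactant end of the path: two separate molecules, with nothing joining them yet. The reaction as drawn is `CC(C)[C:6]#[N+:1][O-:9].Br[C:3]#[CH:2]>>CC(C)[c:6]1[n:1][o:9][c:3](Br)[cH:2]1`.

Start with the left partner, `CC(C)[C:6]#[N+:1][O-:9]`. C6 carries the isopropyl group and is triple-bonded to N1. N1 holds a formal plus charge and is bonded to O9, which holds a formal minus charge. The other partner is `Br[C:3]#[CH:2]`: C3 carries the bromine, C2 carries the hydrogen, and a triple bond joins the two carbons.

As drawn, from left to right, this step is a 1,3-dipolar cycloaddition of a nitrile oxide to an alkyne.

Now the product side, `CC(C)[c:6]1[n:1][o:9][c:3](Br)[cH:2]1`. Its ring has five atoms: C6, N1, O9, C3 and C2. The isopropyl group is still on C6, the bromine is still on C3, and the hydrogen is still on C2. Nothing leaves: every atom on the left of the arrow stands on the right. Reading across the arrow, two bonds form. C6-C2 joins the isopropyl-bearing carbon to the hydrogen-bearing carbon, and O9-C3 joins the oxygen to the bromine-bearing carbon. C6-N1 and C2-C3 are triple bonds on the left of the arrow and ring bonds on the right. N1-O9 is a ring bond on the right too.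

Conventions for everything numeric below: what follows is electronic energy at B3LYP-D3(BJ)/def2-SVP in the gas phase, with each barrier counted from the complex of the two partners, wherever nothing else is named. By bond order is meant the Wiberg bond order in the IAO basis. The path has a single stage.

Where on the path does the transition state lie? The transition state lies at 23% of the stretch of the path in which the bonds change.

How much of the bond-order change is done at that saddle point? The two forming bonds have made 18% of their change in bond order at the transition state, on average: by that measure (under 40% early, over 60% late) it is early; where it lies on the way, in per cent of the stretch, is another measure.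

How high is it? The climb comes out as a barrier that comes to 15.4 kcal/mol in electronic energy above the complex of the two partners at B3LYP-D3(BJ)/def2-SVP in the gas phase. Right beside it stands a barrier that comes to 18.6 kcal/mol in electronic energy above the complex of the two partners at ωB97M-V/def2-TZVP//B3LYP-D3(BJ)/def2-SVP in the gas phase.

How long are C6-C2 and O9-C3 right around the saddle point, and what bond orders do they carry? 24% into the stretch of the path in which the bonds change, the electronic energy at B3LYP-D3(BJ)/def2-SVP in the gas phase stands at 15.4 kcal/mol above the complex of the two partners; C6-C2 is 2.21 Å long (bond order 0.27), O9-C3 is 2.39 Å long (0.19).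

What do C6-C2 and O9-C3 look like near the close of the stretch? 96% into that stretch the energy stands at -65.0 kcal/mol; C6-C2 is 1.49 Å long (bond order 1.17), O9-C3 is 1.50 Å long (1.02).

The point at 96% of that stretch is not the path's end: its energy stands 14.6 kcal/mol above the minimum at the product end of the path. The calculation arrives at a reaction energy that comes to -79.6 kcal/mol in electronic energy between the minima at the two ends of the path at B3LYP-D3(BJ)/def2-SVP in the gas phase.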